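`F/[CH:1]=[CH:6]\[CH2:4][O:8][CH:2]=[CH2:9]`

Let us draw the ring of atoms in which the bonds change: C1, C6, C4, O8, C2, C9, six of them, and at the saddle point they form a chair. The starting molecule is `F/[CH:1]=[CH:6]\[CH2:4][O:8][CH:2]=[CH2:9]`, an allyl group and a vinyl group joined through O8, with the fluorine on C1. The product is `F[C@@H:1]([CH2:9][CH:2]=[O:8])[CH:6]=[CH2:4]`.

We read the changes off the two drawings. C9-C1 forms. O8-C4 breaks. C2-O8 rises to a double bond, and that gives us the aldehyde. C4-C6 rises to a double bond, which gives the new vinyl end. C9-C2 drops to a single bond, and C6-C1 drops to a single bond. C1 keeps its fluorine and becomes a stereocentre.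

The saddle point and the minima on both sides are optimised at B3LYP-D3(BJ)/def2-SVP, and each of the other levels is a single point on those structures. What do we want to know? How high is the barrier at the geometry's own level? What does each of the other levels give for this same step? And by how much does each of them differ from the starting value?

Before any energy goes on the board we fix our convention: what follows is electronic energy at B3LYP-D3(BJ)/def2-SVP in the gas phase wherever nothing else is named, with each barrier counted from the reactant at its lowest located minimum.

For the step as optimised, the calculation finds a barrier of 28.6 kcal/mol in electronic energy above the reactant at its lowest located minimum at B3LYP-D3(BJ)/def2-SVP in the gas phase. Next on the board we write a barrier of 29.6 kcal/mol in electronic energy above the reactant at its lowest located minimum at B3LYP/6-31G(d)//B3LYP-D3(BJ)/def2-SVP in the gas phase. The third entry is a barrier of 34.2 kcal/mol in electronic energy above the reactant at its lowest located minimum at M06-2X/def2-TZVP//B3LYP-D3(BJ)/def2-SVP in the gas phase.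

Now the two sides of the equation. At the geometry's own level we have a reaction energy in electronic energy between the separate, relaxed molecules of the two sides at B3LYP-D3(BJ)/def2-SVP in the gas phase that comes to -17.7 kcal/mol. The second level yields a reaction energy in electronic energy between the separate, relaxed molecules of the two sides at B3LYP/6-31G(d)//B3LYP-D3(BJ)/def2-SVP in the gas phase that comes to -17.5 kcal/mol. From the third comes a reaction energy in electronic energy between the separate, relaxed molecules of the two sides at M06-2X/def2-TZVP//B3LYP-D3(BJ)/def2-SVP in the gas phase that comes to -16.0 kcal/mol.

We come to the shifts, in the same order of levels. In electronic energy in the gas phase, the change from B3LYP-D3(BJ)/def2-SVP to B3LYP/6-31G(d)//B3LYP-D3(BJ)/def2-SVP raises the barrier, counted from the reactant at its lowest located minimum, by 1.1 kcal/mol. In electronic energy in the gas phase, the change from B3LYP-D3(BJ)/def2-SVP to M06-2X/def2-TZVP//B3LYP-D3(BJ)/def2-SVP raises the barrier, counted from the reactant at its lowest located minimum, by 5.7 kcal/mol.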